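The reactant `C[N:6]([CH2:1][CH:4]=[CH2:9])[C:3](N1CCCC1)=[CH2:2]` carries two nitrogen substituents on C3: the pyrrolidine ring and N6, which also bears a methyl group and the allyl chain running from C1 through C4 to C9. C3 is doubly bonded to the unsubstituted methylene C2. On the way to `C/[N:6]=[C:3](\N1CCCC1)[CH2:2][CH2:9][CH:4]=[CH2:1]`, C2-C9 forms and N6-C1 breaks. Along with that, C3-N6 rises to a double bond, C1-C4 rises to a double bond, C2-C3 drops to a single bond and C4-C9 drops to a single bond. At the transition state the reacting atoms form a ring of six atoms in a chair shape.

The forecaster reasoned that both nitrogen atoms push electron density toward C3 and make C2 nucleophilic, so that the new carbon-carbon bond should develop readily. It reasoned further that the carbon-nitrogen single bond to be given up is weaker than a carbon-carbon one, and it expected the barrier to lie in the range of heteroatom-accelerated shifts. The chair was expected to add no penalty. For the reaction energy, the forecaster argued that an amidine is a strongly stabilised unit and that a weak bond would be traded for a stronger one. A clearly exothermic step was expected.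

A convention comes before any energy: unless something else is named, an energy here is an electronic energy at ωB97M-V/def2-TZVP on geometries from B3LYP-D3(BJ)/def2-SVP in the gas phase, and a barrier is counted from the reactant at its lowest located minimum. For this saddle point the calculation gives a 43.5 kcal/mol barrier in electronic energy above the reactant at its lowest located minimum at ωB97M-V/def2-TZVP//B3LYP-D3(BJ)/def2-SVP in the gas phase. The blind forecast of 24.0 kcal/mol for the barrier in electronic energy above the reactant at its lowest located minimum at ωB97M-V/def2-TZVP//B3LYP-D3(BJ)/def2-SVP in the gas phase came out 19.5 kcal/mol too low. Between the two sides it finds a reaction energy in electronic energy between the separate, relaxed molecules of the two sides at ωB97M-V/def2-TZVP//B3LYP-D3(BJ)/def2-SVP in the gas phase that comes to -8.2 kcal/mol. On the energy of the step, the blind forecast of -21.0 kcal/mol for the reaction energy in electronic energy between the separate, relaxed molecules of the two sides at ωB97M-V/def2-TZVP//B3LYP-D3(BJ)/def2-SVP in the gas phase came out 12.8 kcal/mol too low.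

The starting point of the count can be moved. From the end of the path itself, the same saddle point has a 33.8 kcal/mol barrier in electronic energy above the minimum at the reactant end of the path at ωB97M-V/def2-TZVP//B3LYP-D3(BJ)/def2-SVP in the gas phase.

With the geometries kept and the level changed, the barrier in electronic energy above the reactant at its lowest located minimum in the gas phase, always with the saddle point and the minima on both sides as optimised at B3LYP-D3(BJ)/def2-SVP, comes to 39.1 kcal/mol at B3LYP-D3(BJ)/def2-SVP, 39.3 kcal/mol at B3LYP-D3(BJ)/def2-TZVP, 41.5 kcal/mol at M06-2X/6-311+G(d,p), 38.7 kcal/mol at PBE0-D3(BJ)/def2-SVP and 43.5 kcal/mol at ωB97M-V/def2-TZVP. Against the level of the geometries, set against B3LYP-D3(BJ)/def2-SVP, M06-2X/6-311+G(d,p)//B3LYP-D3(BJ)/def2-SVP raises the barrier, counted from the reactant at its lowest located minimum, by 2.4 kcal/mol, both in electronic energy in the gas phase. For the continuum models of the polar medium, going from the gas phase to a conductor-like polarizable continuum model of acetonitrile at B3LYP-D3(BJ)/def2-SVP, in electronic energy, lowers the barrier, counted from the reactant at its lowest located minimum, by 1.5 kcal/mol, and going from the gas phase to the SMD (solvation model based on density) continuum model of acetonitrile at B3LYP-D3(BJ)/def2-SVP, in electronic energy, lowers the barrier, counted from the reactant at its lowest located minimum, by 2.3 kcal/mol. With toluene as the medium, going from the gas phase to the SMD (solvation model based on density) continuum model of toluene at B3LYP-D3(BJ)/def2-SVP, in electronic energy, moves the barrier, counted from the reactant at its lowest located minimum, by 0.9 kcal/mol, which counts as about the same.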